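For the reaction `N(C(=O)CNC(c1ccc(cc1)-[c:9]1[n:11][n:2][c:6]([n:1][n:4]1)C)=O)CC(=O)NCCC(O)=O.C1[CH:10]=[CH:3]C1>>O=C(CNC(c1ccc(cc1)[C@:9]12[C@@H:10]3CC[C@@H:3]3[C@:6]([N:2]=[N:11]2)(C)[N:1]=[N:4]1)=O)NCC(NCCC(O)=O)=O`, how high is the barrier, and how long are the two forming bonds C9-C10 and C6-C3 in the transition structure?

The forecaster's first thought on seeing the structures was that the substrate should serve as an electron-poor diene through its ring carbons C6 and C9. The forecaster was shown the drawings, the bonds that change, the method and the questions, but no number. The forecaster thought the cyclobutene would supply the electron-rich alkene through C3 and C10. The forecaster pictured one suprafacial addition with both new bonds forming in a single transition state.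

The drawn structures give the frame for this. The substrate is a six-membered ring of four nitrogens and two carbons. C6 carries a methyl group, and C9 carries an aryl ring whose para position holds an amide chain ending in a carboxylic acid. The cyclobutene is a four-membered ring with its double bond between C3 and C10. Two bonds form, C9-C10 and C6-C3.

The forecaster judged the cyclobutene more reactive than a simple open-chain alkene. The forecaster thought the pyramidalisation of its alkene carbons would add to that reactivity, a mistaken premise, since those carbons are planar in cyclobutene and pyramidalise only as it reacts. The forecaster reasoned that the aryl group with its amide should keep the substrate reasonably electrophilic, while the methyl group should donate slightly. The forecaster expected the cost of bending the ring to keep the barrier from being very low.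

The forecaster expected an early to moderately early transition state. The forecaster reasoned that the alkene is symmetric, so any difference between the two bonds should come from the two ends of the substrate. The forecaster thought bonding at the methyl-bearing C6 should leave developing charge and radical character on C9, where the aryl ring could delocalise it. The forecaster reasoned that C9 must also pyramidalise and twist against its aryl group. The forecaster concluded that the bond at C9 should be the less advanced one, and expected C6-C3 to be slightly shorter than C9-C10.

This is a cycloaddition of an alkene to a tetrazine, as far as the bicycle that still holds nitrogen. The coordinates and energies stem from OrbMol v2, which is a neural network potential. The potential aims to copy ωB97M-V/def2-TZVPD. A small network taught on related steps at the potential's target DFT level corrected both geometries and energies.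

The optimised transition state has C9-C10 at 2.19 Å in the transition state. The forecast of 2.24 Å for C9-C10 is 0.05 Å longer than the calculated value. The other new bond stands at a C6-C3 distance of 2.11 Å at the saddle point. The forecast of 2.17 Å for C6-C3 is 0.06 Å longer than the calculated value. Side by side, C9-C10 at the saddle point, 2.19 Å, is longer than C6-C3, 2.11 Å. The product has C9-C10 measuring 1.55 Å at the product end of the path and a C6-C3 distance of 1.54 Å at the end of the path.

Charges and Wiberg bond orders come from GFN2-xTB. At the saddle point the two new bonds have a bond order of 0.27 for C9-C10 at the transition state and a bond order of 0.31 for C6-C3. The bond between the alkene carbons, double in the cyclobutene, has a bond order of 1.52 for C10-C3. Around C9 the ring bonds show a bond order of 1.24 for N4-C9 and a bond order of 1.23 for C9-N11. Around C6 the ring bonds show a bond order of 1.23 for C6-N1 and a bond order of 1.22 for C6-N2. In the product N1-N4 and N11-N2 are drawn as double bonds. The transition state has a bond order of 1.53 for N1-N4 at the saddle point and a bond order of 1.55 for N11-N2.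

What remains is the energy of the step. The measure is gas-phase electronic energy, from the complex of both partners. The step comes with a reaction energy of -23.1 kcal/mol between the two end minima. For the height of the transition state, the calculation gives an activation barrier of 15.1 kcal/mol. The blind guess of 16.0 kcal/mol for the barrier lies 0.9 kcal/mol over the calculated value. One conformer and arrangement of the partners was followed, and a lower one may exist.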